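A: On seeing the structures, the forecaster thought of relief. It reasoned that the reactant, with its positive oxygen beside a negative carbon, should be a costly arrangement.

B: Let us put the structures down before going on. The reactant is `[H]/[O+]=[C-:8]/[C:3](=[C:2]=[NH:7])[CH3:1]` and the product is `[H]/[N:7]=[C:2](\[C:3]#[C:8]O)[CH3:1]`. The methyl carbon C1 sits on C3 at the start and on C2 at the end.

A: Yes, a shift of the methyl group to the neighbouring carbon. C1-C3 breaks and C1-C2 forms. The formal charges on oxygen and C8 are gone in the product as drawn, and C8-C3 is drawn there as a triple bond, while C2-C3 and the bond from C8 to oxygen drop from double to single.

B: How did the forecaster get from that to a transition state?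

A: The forecaster pictured a bridge, with C1 partly bonded to both C2 and C3. It reasoned that the electrons at C8 and the cumulated system at C2 should already be placed to take up the change. The forecaster concluded that a strongly exothermic step would put the saddle point toward the reactant side.

B: And the lengths that go with that?

A: The forecaster expected the breaking bond to be stretched only somewhat, and it expected the forming bond to be still long. To the forecaster the bridge would be asymmetric and early.

B: What about the height of the climb?

A: The forecaster judged methyl a poorer migrating group than hydrogen or aryl. It reasoned that the relief of the charged reactant should nevertheless keep the barrier small.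

B: Then to the optimised saddle point. Is it a bridge at all?

A: C1, C2 and C3 form a three-membered ring there, and the vibrational analysis has a single imaginary frequency of 686i cm-1. The bond being made comes with a C1-C2 distance of 1.87 Å at the transition state, against a C1-C2 distance of 1.51 Å at the product end of the path.

B: On that distance, the blind forecast of 2.05 Å for C1-C2 at the transition state was 0.18 Å too long. What of the bond that is given up?

A: It starts with a C1-C3 distance of 1.52 Å at the reactant end of the path, and the calculation finds a C1-C3 distance of 1.86 Å at the transition state.

B: The forecast of 1.70 Å for C1-C3 was 0.16 Å too short. Set side by side, how do the two arms of the bridge look?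

A: C1-C2 at the transition state, 1.87 Å, and C1-C3, 1.86 Å, are about the same.

B: Lengths are one way to look at it. How do the bond orders stand?

A: A word on definitions: the bond orders are of Wiberg's kind, in the IAO basis and the charges are IAO charges, at B3LYP-D3(BJ)/def2-SVP. The methyl carbon has a bond order of 0.48 for C1-C2 at the transition state and a bond order of 0.45 for C1-C3.

B: And the rest of the skeleton?

A: The computed structure shows a bond order of 1.70 for C8-C3, a bond order of 1.43 for C2-C3 and a bond order of 1.90 for C2-N7.

B: How far along is the exchange at C1?

A: As a fraction of the whole change, the two forming and breaking bonds have made 51% of their change in bond order on average. Also, along the path the bonds change in one stage.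

B: As to where the saddle point lies, the blind forecast that the transition state would be early does not hold: this is a central transition state. Does the migrating carbon change its charge on the way?

A: The analysis puts -0.39 e on C1 at the reactant end of the path and -0.36 e on C1 at the transition state.

B: Now the energies. Which convention applies?

A: This one: unless something else is named, an energy here is an electronic energy at M06-2X/def2-TZVP on geometries from B3LYP-D3(BJ)/def2-SVP in the gas phase, and a barrier is counted from the minimum at the reactant end of the path. The two ends of the path are separated by a reaction energy of -20.3 kcal/mol in electronic energy between the minima at the two ends of the path at M06-2X/def2-TZVP//B3LYP-D3(BJ)/def2-SVP in the gas phase.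

B: How high is the saddle point, and do the functionals differ on it?

A: For the methyl shift, keeping the structures of the saddle point and of the minima on both sides as B3LYP-D3(BJ)/def2-SVP gave them, the barrier in electronic energy above the minimum at the reactant end of the path in the gas phase is 43.6 kcal/mol at B3LYP-D3(BJ)/def2-SVP, 46.4 kcal/mol at ωB97M-V/def2-TZVP and 44.3 kcal/mol at M06-2X/def2-TZVP.

B: The blind forecast of 14.0 kcal/mol for the barrier in electronic energy above the minimum at the reactant end of the path at M06-2X/def2-TZVP//B3LYP-D3(BJ)/def2-SVP in the gas phase was 30.3 kcal/mol too low.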